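I start from the drawn step: `O=c1o[cH:9][cH:3][cH:8][c:2]1C(F)(F)F.CC(C)(C)[C:4]#[CH:6]>>CC(C)(C)[C:4]1=[CH:6][C@H:9]2OC(=O)[C@:2]1(C(F)(F)F)[CH:8]=[CH:3]2`. The forecaster reasoned that this would be a reluctant step. The step drawn here, read from left to right, is a Diels-Alder reaction of a 2-pyrone with an alkyne. Partner A is `O=c1o[cH:9][cH:3][cH:8][c:2]1C(F)(F)F`, which bears C2, C3, C8 and C9, and partner B is `[CH:6]#[C:4]C(C)(C)C`, which bears C4 and C6.

I read the drawing before anything else. The ring of partner A has six atoms, and one of them is the ring oxygen. C2 carries the trifluoromethyl group and is bonded to the carbonyl carbon. C9 carries a hydrogen and is bonded to the ring oxygen. C4 carries the tert-butyl group. C6 is the terminal alkyne carbon. Two bonds form, C2-C4 and C9-C6. C8-C3 rises to a double bond in the product. C4-C6 is drawn triple in partner B and double in the product.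

I follow the forecaster on the barrier now. It reasoned that partner A would have to give up the stabilization of its ring. It thought that an alkyne would be a poorer partner than an alkene. It expected no strong polarization to ease the climb. It also expected the ordering of the two partners to cost free energy. The forecaster then guessed a number for the barrier above the complex.

Next come the two forming bonds. The forecaster expected them to be unequal at the transition state. It mistook C2 for the more electrophilic end of the ring (in this pyrone that end is C9). It argued that C4 would be the less nucleophilic alkyne carbon. It reasoned that the groups on these two carbons would also hold C2-C4 back. It expected C2-C4 to lag and C9-C6 to be the more advanced bond. It guessed a length for each, with C2-C4 the longer.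

That leaves the look of the transition state. The forecaster judged that it would be reasonably far along. It pictured one bond still long. It concluded that the transition state would be central.

Now I turn to the calculation, and I begin with geometry. I take C2-C4 now. The optimised structure has a C2-C4 distance of 2.86 Å at the transition state. The forecast of 2.62 Å for C2-C4 is 0.24 Å shorter than the calculated value.

Then I take the other forming bond. The same structure has a C9-C6 distance of 1.90 Å. The forecast of 2.20 Å for C9-C6 is 0.30 Å longer than the calculated value.

For scale I want the finished bonds. The product end of the path has a C2-C4 distance of 1.57 Å at the product end of the path and a C9-C6 distance of 1.51 Å.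

Lengths are one measure, and I want bond orders as well. Bond orders are Wiberg bond orders in the IAO basis and charges are IAO charges, at B3LYP-D3(BJ)/def2-SVP. The saddle point carries C2-C4 with a bond order of 0.19 at the transition state and C9-C6 with a bond order of 0.51. C2-C4 stands at 20% of its change in bond order, and C9-C6 stands at 51% of its change in bond order. On average the two forming bonds stand at 35% of their change in bond order. The blind forecast that the transition state would be central does not hold: this is an early transition state.

I stay at that geometry and look at the remaining bonds. The ring of partner A has C8-C3 with a bond order of 1.46 at the transition state, C2-C8 with a bond order of 1.41 and C3-C9 with a bond order of 1.26. The alkyne carbons show C4-C6 with a bond order of 2.38. The calculation assigns a synchronicity of 0.56 at the transition state. The path has a single stage.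

Now I come to energy. What follows is free energy (harmonic, 1 atm) at ωB97M-V/def2-TZVP on geometries from B3LYP-D3(BJ)/def2-SVP in the gas phase wherever nothing else is named, with each barrier counted from the complex of the two partners. Across the whole path the calculation has a reaction energy of -18.7 kcal/mol in free energy (harmonic, 1 atm) between the minima at the two ends of the path at ωB97M-V/def2-TZVP//B3LYP-D3(BJ)/def2-SVP in the gas phase.

What does it cost to reach the saddle point? Partner A needs 21.5 kcal/mol of electronic energy to distort partner A into its transition-state shape at B3LYP-D3(BJ)/def2-SVP in the gas phase. Partner B needs 16.2 kcal/mol of electronic energy to distort partner B into its transition-state shape at B3LYP-D3(BJ)/def2-SVP in the gas phase. The distorted partners then meet with an electronic interaction energy of -18.8 kcal/mol between the two distorted partners at the transition state at B3LYP-D3(BJ)/def2-SVP in the gas phase. The 21.5 kcal/mol of electronic energy to distort partner A, the 16.2 kcal/mol of electronic energy to distort partner B and the electronic interaction energy of -18.8 kcal/mol between them add up to the barrier of 18.9 kcal/mol in electronic energy above the separated molecules at B3LYP-D3(BJ)/def2-SVP in the gas phase.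

One quantity remains, the one the forecaster named. The computed climb from the complex comes out as a 34.0 kcal/mol barrier in free energy (harmonic, 1 atm) above the complex of the two partners at ωB97M-V/def2-TZVP//B3LYP-D3(BJ)/def2-SVP in the gas phase. The blind forecast of 31.0 kcal/mol for the barrier in free energy (harmonic, 1 atm) above the complex of the two partners at ωB97M-V/def2-TZVP//B3LYP-D3(BJ)/def2-SVP in the gas phase lies 3.0 kcal/mol under the calculated value.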